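Question: follow the reaction below along its path, starting from the structures, and state how high its barrier stands and where its transition state lies.

Answer. In `C/[N:6]=[N+:2](\C)[N-:3]C(=O)C(F)(F)F.CO[C:1]#[CH:9]>>CO[C:1]1=[CH:9][N:3](C(=O)C(F)(F)F)[N:2](C)[N:6]1C`, the molecule on the left is a chain of three nitrogen atoms. N6 carries a methyl group and is drawn with a double bond to N2. N2 carries a methyl group too, along with the formal positive charge. N3 carries the formal negative charge and a trifluoroacetyl group, whose carbonyl carbon is bonded directly to N3. The other molecule, `[CH:9]#[C:1]OC`, has a carbon-carbon triple bond at its end: C1 carries a methoxy group and C9 carries one hydrogen.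

The step drawn here, read from left to right, is a 1,3-dipolar cycloaddition of an azimine to an alkyne.

The drawing fixes the connections. N6-C1 joins a nitrogen bearing a methyl group to the carbon bearing the methoxy group. N3-C9 joins the nitrogen bearing the trifluoroacetyl group to the carbon bearing the hydrogen. Two bonds form, and C1, C9, N3, N2 and N6 close a five-membered ring, which is the ring of `CO[C:1]1=[CH:9][N:3](C(=O)C(F)(F)F)[N:2](C)[N:6]1C`. N6-N2 drops to a single bond. C1-C9 is drawn triple on the left of the arrow and double on the right. On the right, the methoxy group still sits on C1, the trifluoroacetyl group still sits on N3, and N2 and N6 each keep their methyl group. Neither formal charge remains in the drawing.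

The level is B3LYP-D3(BJ)/def2-SVP in the gas phase and the energies are given in electronic energy, unless something else is named; a barrier is counted from the complex of the two partners. Charges are IAO charges and bond orders are Wiberg bond orders in the IAO basis.

The atoms to watch along the path are N6 and C1, and N3 and C9. 2% into the stretch of the path in which the bonds change, the electronic energy at B3LYP-D3(BJ)/def2-SVP in the gas phase stands at 6.1 kcal/mol above the complex of the two partners; N6-C1 is 2.51 Å long (bond order 0.07), N3-C9 is 2.63 Å long (0.05).

Where does the transition state lie? The transition state lies at 39% of the stretch of the path in which the bonds change.

How high is the barrier? The calculation gives a barrier of 12.3 kcal/mol in electronic energy above the complex of the two partners at B3LYP-D3(BJ)/def2-SVP in the gas phase, and beside it stands a barrier of 15.7 kcal/mol in electronic energy above the complex of the two partners at ωB97M-V/def2-TZVP//B3LYP-D3(BJ)/def2-SVP in the gas phase.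

How far have the bond changes come at the transition state? Judged by how far the bond changes have come at the transition state, 28% on average (under 40% early, over 60% late), the transition state is early; the per cent of the stretch says where it lies on the way, which is another measure. The path runs in one stage.

Now back to the atom pairs N6 and C1, and N3 and C9. 51% into the stretch of the path in which the bonds change, the electronic energy at B3LYP-D3(BJ)/def2-SVP in the gas phase stands at 10.3 kcal/mol above the complex of the two partners; N6-C1 is 1.94 Å long (bond order 0.51), N3-C9 is 2.14 Å long (0.40).

The point at 51% of that stretch is not the path's end: its energy stands 71.3 kcal/mol above the minimum at the product end of the path. The step carries a reaction energy of -61.0 kcal/mol in electronic energy between the minima at the two ends of the path at B3LYP-D3(BJ)/def2-SVP in the gas phase.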